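We start with what sits on the reacting atoms in `C1C[N+:1]([O-:6])=[CH:2]C1.CC(=O)OC[C:5]#[C:3]C>>CC(=O)OC[C:5]1=[C:3](C)[C@H:2]2CCC[N:1]2[O:6]1`. On the left, C2 carries one hydrogen and is double-bonded to N1 inside a five-membered ring. N1 bears the formal positive charge, and O6, attached to it, the formal negative one. On the other partner, C3 and C5 are joined by a triple bond. C3 carries a methyl group and C5 an acetoxymethyl group. Two bonds must form, C2-C3 and O6-C5. C3-C5 drops to a double bond and C2-N1 drops to a single bond.

The step drawn here, read from left to right, is a 1,3-dipolar cycloaddition of a nitrone to an alkyne.

What should the barrier look like from the structures alone? The forecaster judged the alkyne essentially unactivated. The substituents on both alkyne carbons would have to pass near the nitrone ring, and that should cost energy. It expected slight help from placing O6 on C5. For the overall energy, the forecaster reasoned that trading a triple bond and the nitrone double bond for two new single bonds and a ring double bond should be strongly downhill. It expected the weak nitrogen-oxygen single bond to pay some of that back.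

Now we turn to the calculation, and from here on energies are given in electronic energy at ωB97M-V/def2-TZVP//B3LYP-D3(BJ)/def2-SVP in the gas phase and a barrier is counted from the separated molecules, unless something else is named. For the climb to the saddle point we have a barrier that comes to 12.2 kcal/mol in electronic energy above the separated molecules at ωB97M-V/def2-TZVP//B3LYP-D3(BJ)/def2-SVP in the gas phase. The blind forecast of 17.0 kcal/mol for the barrier in electronic energy above the separated molecules at ωB97M-V/def2-TZVP//B3LYP-D3(BJ)/def2-SVP in the gas phase lies 4.8 kcal/mol over the calculated value.

Let us walk through the kinds of energy on this same saddle point. Going from electronic energy to electronic energy with zero-point energy at B3LYP-D3(BJ)/def2-SVP in the gas phase raises the barrier, counted from the separated molecules, by 1.1 kcal/mol. The enthalpy of activation is the heat taken up at constant pressure in going from the reactants to the saddle point. Going from electronic energy to enthalpy at B3LYP-D3(BJ)/def2-SVP in the gas phase moves the barrier, counted from the separated molecules, by 0.6 kcal/mol: the two values count as about the same. Free energy comes next, with a barrier that comes to 26.7 kcal/mol in free energy (harmonic, 1 atm) above the separated molecules at ωB97M-V/def2-TZVP//B3LYP-D3(BJ)/def2-SVP in the gas phase. A change of standard state gives a barrier that comes to 24.8 kcal/mol in free energy (harmonic, 1 M) above the separated molecules at ωB97M-V/def2-TZVP//B3LYP-D3(BJ)/def2-SVP in the gas phase. The Grimme treatment of the low modes brings us to a barrier that comes to 25.2 kcal/mol in free energy (low modes after Grimme, 1 M) above the separated molecules at ωB97M-V/def2-TZVP//B3LYP-D3(BJ)/def2-SVP in the gas phase.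

Now we keep the geometries and change the method. Level after level on the same structures (the saddle point and the minima on both sides, from B3LYP-D3(BJ)/def2-SVP), the barrier in electronic energy above the separated molecules in the gas phase reads 7.6 kcal/mol at B3LYP-D3(BJ)/def2-SVP, 12.3 kcal/mol at B3LYP-D3(BJ)/def2-TZVP, 11.9 kcal/mol at M06-2X/6-311+G(d,p), 13.9 kcal/mol at M06-2X/def2-TZVP and 12.2 kcal/mol at ωB97M-V/def2-TZVP. Set against the geometry's own level, from B3LYP-D3(BJ)/def2-SVP to B3LYP-D3(BJ)/def2-TZVP//B3LYP-D3(BJ)/def2-SVP the barrier, counted from the separated molecules, rises by 4.7 kcal/mol; both barriers are in electronic energy in the gas phase.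

Last come the continuum solvents. The barrier, counted from the separated molecules, rises by 4.0 kcal/mol on the way from the gas phase into the SMD (solvation model based on density) continuum model of acetonitrile, at B3LYP-D3(BJ)/def2-SVP, in electronic energy. The barrier, counted from the separated molecules, rises by 3.0 kcal/mol on the way from the gas phase into the SMD (solvation model based on density) continuum model of toluene, at B3LYP-D3(BJ)/def2-SVP, in electronic energy.

Where does the step lead? The step shows a -41.6 kcal/mol reaction energy in electronic energy between the minima at the two ends of the path at ωB97M-V/def2-TZVP//B3LYP-D3(BJ)/def2-SVP in the gas phase. The board then holds a -50.8 kcal/mol reaction energy in electronic energy between the separate, relaxed molecules of the two sides at ωB97M-V/def2-TZVP//B3LYP-D3(BJ)/def2-SVP in the gas phase. Concerning the energy of the whole step, the blind forecast of -44.0 kcal/mol for the reaction energy in electronic energy between the separate, relaxed molecules of the two sides at ωB97M-V/def2-TZVP//B3LYP-D3(BJ)/def2-SVP in the gas phase lies 6.8 kcal/mol over the calculated value.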